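Let us stand at the reactant end, with every bond still as drawn. On the left of the board we have the silyl azide `C[Si](C)(C)[N:9]=[N+:5]=[N-:2]`, on the right the acrylate `COC(=O)[CH:8]=[CH2:4]`. In the azide, N9 carries the trimethylsilyl group and is joined to N5, the nitrogen drawn with the positive charge; N5 in turn is joined to N2, the terminal nitrogen drawn with the negative charge. In the acrylate, C8 bears the ester group and C4 is the methylene end.

Now the product, `COC(=O)[C@@H:8]1[N:9]([Si](C)(C)C)[N:5]=[N:2][CH2:4]1`. We read off a ring of five atoms: C8, N9, N5, N2 and C4. Two bonds are new. N9-C8 forms, which puts the silylated nitrogen next to the carbon with the ester group. N2-C4 forms, which ties the terminal nitrogen to the methylene end. Inside the ring, C8-C4 drops to a single bond and N9-N5 drops to a single bond, as the drawings show. At the saddle point the reacting atoms form a ring of five atoms, and the ester carbonyl group is s-trans to the reacting C8-C4 double bond.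

What do we want to know? How many stages does the path have? Where on it does the transition state lie? How long are the two new bonds there, and how high does the energy stand? And what is left to do at the product end?

Two conventions go on the board so that we all speak the same language. For the energies, the level is B3LYP-D3(BJ)/def2-SVP in the gas phase and the energies are given in electronic energy, unless something else is named; a barrier is counted from the complex of the two partners. For the bonds, by bond order is meant the Wiberg bond order in the IAO basis, by charge the IAO charge.

We begin with the stages: the path has a single stage. As for the place of the saddle point, the transition state lies at 52% of the stretch of the path in which the bonds change. Measured on the bonds themselves, judged by how far the bond changes have come, the transition state is central.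

Let us walk to that place and look at the two gaps across which nitrogen meets carbon. In the computed path, 52% into the stretch of the path in which the bonds change, the electronic energy at B3LYP-D3(BJ)/def2-SVP in the gas phase stands at 20.9 kcal/mol above the complex of the two partners; N9-C8 is 2.11 Å long (bond order 0.35), N2-C4 is 2.01 Å long (0.46).

That height is the climb we asked about, and the calculation gives a barrier in electronic energy above the complex of the two partners at B3LYP-D3(BJ)/def2-SVP in the gas phase that comes to 20.9 kcal/mol. On the same geometry, a second evaluation yields a barrier in electronic energy above the complex of the two partners at ωB97M-V/def2-TZVP//B3LYP-D3(BJ)/def2-SVP in the gas phase that comes to 24.6 kcal/mol.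

We also want to see how each new bond paces itself along the way. For the bond at the ester-bearing carbon, N9-C8 reaches half of its change at 62% of the stretch of the path in which the bonds change. For the bond at the methylene end, N2-C4 reaches half of its change at 54% of that stretch.

What remains is the far side of the saddle point. There we look at the same two contacts once again, now as members of the closing ring, and at where the energy stands relative to our starting complex. At the product end, 99% into the stretch of the path in which the bonds change, the electronic energy at B3LYP-D3(BJ)/def2-SVP in the gas phase stands at 4.8 kcal/mol below the complex of the two partners; N9-C8 is 1.61 Å long (bond order 0.88), N2-C4 is 1.52 Å long (0.96).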